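The forecaster thought at once of a carbene being pushed out of a chain. In its view the step should be the reverse of a carbene inserting into a methyl carbon-hydrogen bond.

The drawn structures are these. The reactant is `C=C=C(C)[CH2:4][CH2:1][OH:6]`, an allene with a methyl group and a two-carbon arm that carries a hydroxyl group on its outer carbon. That outer carbon is C1, its oxygen is O6, and one of its hydrogens is H1. The inner carbon of the arm, C4, is bonded to the substituted allene carbon. On the product side stand two molecules, `[H]/[O+:6]=[C-:1]/[H]` and `C=C=C(C)[CH3:4]`. Setting the two sides next to each other, C1-C4 breaks, C1-H1 breaks, and C4-H1 forms. The three reacting atoms C1, C4 and H1 make a ring of three atoms at the saddle point.

The forecaster reasoned that the products should lie very high, because a carbon-carbon bond is given up and a carbene is made. It thought that the lone pair on O6 would steady the carbene only in part. The forecaster argued that this same donation should make the carbene tamer than the parent one, so that its insertion would need a real climb of its own. It expected the allene next to C4 to weaken the breaking bond somewhat, which should take something off the forward barrier. The forecaster assumed that the barrier would be the product energy plus that insertion climb. For the geometry, the forecaster pictured H1 bridging C1 and C4. It expected C1-C4 to be strongly stretched, and it expected H1 to sit close to C4 at a distance not much beyond an ordinary carbon-hydrogen bond. The forecaster concluded that a step so costly in energy should have a transition state that looks like the products.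

Bond orders (Wiberg, IAO basis) and IAO charges are ours, at B3LYP-D3(BJ)/def2-SVP on the geometries of the RGD1 data set. The saddle point and the energies are that set's own: electronic energies at B3LYP-D3/TZVP in the gas phase, each side as the set optimised it, each molecule on its own. The set assigned the saddle point to this reaction with a trained classifier, and it reports no path followed from it at a DFT level.

The geometry comes up for inspection now, beginning with the hydrogen between the two carbons. The optimised saddle point has a C4-H1 distance of 1.39 Å at the transition state. On this new bond, the forecast of 1.25 Å for C4-H1 is 0.14 Å shorter than the calculated value and counts as a hit. The same hydrogen is held on its old side with a C1-H1 distance of 1.25 Å, and C1-H1 at the transition state, 1.25 Å, is shorter than C4-H1, 1.39 Å. The carbon-carbon bond of the arm is next, and the computed structure shows a C1-C4 distance of 2.41 Å at the transition state. The forecast of 2.20 Å for C1-C4 is 0.21 Å shorter than the calculated value.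

The bond orders tell how much of each bond is present in that one picture. The calculation finds a bond order of 0.35 for C4-H1, a bond order of 0.60 for C1-H1 and a bond order of 0.44 for C1-C4. The bond to oxygen carries a bond order of 1.24 for C1-O6. Expressed as shares of each bond's change between the two sides, C4-H1 has made 36% of its change in bond order, and C1-H1 has made 37% of its change in bond order. For the carbon-carbon bond, C1-C4 has made 55% of its change in bond order. C1-C4 is further along than C4-H1 at the transition state, and C1-C4 is further along than C1-H1 at the transition state. Over the whole set, the three forming and breaking bonds have made 43% of their change in bond order on average at the transition state. Regarding the look of the saddle point, the blind forecast that the transition state would be late does not hold: this is a central transition state.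

The energies remain. The two products stand at a reaction energy that comes to 67.8 kcal/mol. For the way back, the insertion of the carbene, the data set has an 8.9 kcal/mol reverse barrier above the separate products. In the forward direction the computed result is a barrier above the reactant that comes to 76.7 kcal/mol. For this height, the blind forecast of 88.0 kcal/mol for the barrier lies 11.3 kcal/mol over the calculated value.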